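`C[O:1][C:4]1(C)O[O:9][C:6]1(C)C`

In the reaction as drawn, C4 bears a methoxy group through O1 and a methyl group, and its neighbour C6 bears two methyl groups: `C[O:1][C:4]1(C)O[O:9][C:6]1(C)C>>C[O:1][C:6](C)(C)[C:4]1(C)O[O:9]1`. In this step two carbon-oxygen bonds form and two carbon-oxygen bonds break; the steps of its class, steps that start from one molecule, taken from two public data sets and computed anew, all share this pattern of bonds between the same elements. In the steps of one class the same bonds change and the same ones share an atom; the members have at most 9 non-hydrogen atoms.

What kind of molecule is the reactant? It is a dioxetane, a four-membered ring of two carbons and two oxygens bonded to each other. C4 is joined to the unlabelled ring oxygen and C6 to O9, and C4 and C6 are bonded to each other in the ring.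

Which bonds change at each carbon? At C4, the bond to the methoxy oxygen, C4-O1, breaks, and C4-O9 forms. At C6, C6-O9 breaks, and C6-O1 forms. At the saddle point, the reacting atoms C4, O1, C6 and O9 form a ring of four atoms.

What is new in the product? It holds a three-membered ring, a dioxirane, made of C4 and the two oxygens. C4 now bears both ring oxygens, and C6 now bears the methoxy group.

Both barriers are electronic energies in the gas phase, counted from the minimum at the reactant end of the path, on geometries from B3LYP-D3(BJ)/def2-SVP. -0.4 kcal/mol: by so much this step's barrier moves from B3LYP/def2-SVP, 69.1 kcal/mol, to B3LYP-D3(BJ)/def2-SVP, 68.7 kcal/mol. The class's own record, 127 steps computed alike: a median move of -0.3 kcal/mol, eight of ten from -0.6 kcal/mol to 0.0 kcal/mol: this step lies inside that span. The class's median move is small, -0.3 kcal/mol, so it is the allowance that counts; for a next step of this class computed alike, add the class's median to its barrier at B3LYP/def2-SVP and allow 0.3 kcal/mol either way for the barrier at B3LYP-D3(BJ)/def2-SVP: of the steps counted, eight of ten or more bear that out. This step's own barriers, 69.1 kcal/mol at B3LYP/def2-SVP and 68.7 kcal/mol at B3LYP-D3(BJ)/def2-SVP, differ by 0.4 kcal/mol; the sum with the median, 68.8 kcal/mol, is 0.1 kcal/mol off, within the allowance. The 127 steps counted include this step.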